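Start with what sits on the reacting atoms in `Fc1ccc([C:7](=[CH2:5])[N-:8][N+:2]#[C:9]c2ccccc2)cc1>>Fc1ccc([C:7]2=[N:8][N:2]=[C:9](c3ccccc3)[CH2:5]2)cc1`. C7 carries a para-fluorophenyl group and, through a drawn double bond, the methylene end C5; its third neighbour is N8, which bears the formal negative charge. N8 is joined to N2, the formal positive centre, and N2 is triple-bonded to C9, which carries a phenyl group. On the right of the arrow, C9-C5 is a new bond, and C7, N8, N2, C9 and C5 make up a five-membered ring. N8-C7 rises to a double bond and C7-C5 drops to a single bond, while C9-N2 is drawn triple on the left and double on the right. The step drawn here, read from left to right, is a 1,5-electrocyclisation of an N-vinyl nitrile imine.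

The saddle point and the minima on both sides were optimised at B3LYP-D3(BJ)/def2-SVP in gas phase, and each other level is a single point on those geometries. What has to be known? How high is the saddle point of this closure at each level, and how far does each number stand from that of the geometry's own level? For what follows, unless something else is named, an energy here is an electronic energy at B3LYP-D3(BJ)/def2-SVP in the gas phase, and a barrier is counted from the reactant at its lowest located minimum. The height itself comes first. Keeping the structures of the saddle point and of the minima on both sides as B3LYP-D3(BJ)/def2-SVP gave them, the barrier in electronic energy above the reactant at its lowest located minimum in the gas phase is 15.8 kcal/mol at B3LYP-D3(BJ)/def2-SVP, 14.7 kcal/mol at B3LYP/6-31G(d), 17.7 kcal/mol at B3LYP/def2-SVP, 14.7 kcal/mol at B3LYP-D3(BJ)/def2-TZVP, 17.5 kcal/mol at M06-2X/def2-TZVP and 14.9 kcal/mol at ωB97X-D/def2-TZVP.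

What lies between the two ends of the step? The geometry's own level returns a reaction energy in electronic energy between the separate, relaxed molecules of the two sides at B3LYP-D3(BJ)/def2-SVP in the gas phase that comes to -42.4 kcal/mol. Next stands a reaction energy in electronic energy between the separate, relaxed molecules of the two sides at B3LYP/def2-SVP//B3LYP-D3(BJ)/def2-SVP in the gas phase that comes to -40.5 kcal/mol. Then comes a reaction energy in electronic energy between the separate, relaxed molecules of the two sides at B3LYP/6-31G(d)//B3LYP-D3(BJ)/def2-SVP in the gas phase that comes to -45.2 kcal/mol. The calculation also has a reaction energy in electronic energy between the separate, relaxed molecules of the two sides at B3LYP-D3(BJ)/def2-TZVP//B3LYP-D3(BJ)/def2-SVP in the gas phase that comes to -42.4 kcal/mol. Beside it stands a reaction energy in electronic energy between the separate, relaxed molecules of the two sides at M06-2X/def2-TZVP//B3LYP-D3(BJ)/def2-SVP in the gas phase that comes to -46.6 kcal/mol. Last comes a reaction energy in electronic energy between the separate, relaxed molecules of the two sides at ωB97X-D/def2-TZVP//B3LYP-D3(BJ)/def2-SVP in the gas phase that comes to -50.0 kcal/mol.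

How far does each barrier stand from the one at the geometry's own level? Take B3LYP/def2-SVP to start. In electronic energy in the gas phase, the change from B3LYP-D3(BJ)/def2-SVP to B3LYP/def2-SVP//B3LYP-D3(BJ)/def2-SVP raises the barrier, counted from the reactant at its lowest located minimum, by 1.9 kcal/mol. The same question goes to B3LYP/6-31G(d). In electronic energy in the gas phase, the change from B3LYP-D3(BJ)/def2-SVP to B3LYP/6-31G(d)//B3LYP-D3(BJ)/def2-SVP lowers the barrier, counted from the reactant at its lowest located minimum, by 1.1 kcal/mol. Now the single point at B3LYP-D3(BJ)/def2-TZVP. In electronic energy in the gas phase, the change from B3LYP-D3(BJ)/def2-SVP to B3LYP-D3(BJ)/def2-TZVP//B3LYP-D3(BJ)/def2-SVP lowers the barrier, counted from the reactant at its lowest located minimum, by 1.1 kcal/mol. Next is M06-2X/def2-TZVP. In electronic energy in the gas phase, the change from B3LYP-D3(BJ)/def2-SVP to M06-2X/def2-TZVP//B3LYP-D3(BJ)/def2-SVP raises the barrier, counted from the reactant at its lowest located minimum, by 1.7 kcal/mol. What remains is ωB97X-D/def2-TZVP. In electronic energy in the gas phase, the change from B3LYP-D3(BJ)/def2-SVP to ωB97X-D/def2-TZVP//B3LYP-D3(BJ)/def2-SVP moves the barrier, counted from the reactant at its lowest located minimum, by 0.9 kcal/mol, which counts as about the same.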